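We begin at the board with the groups that flank the moving bond, and we draw `N1(C)CCN(c2nc(C)nc3[n:3]([c:5]([n:4]c23)-[c:7]2[cH:2]ccc[c:1]2[Cl:6])C2CC2)CC1`, case A, where a chlorophenyl ring hangs from carbon C5 of an imidazole ring fused to a pyrimidine ring. Next to the axis of case A, N3 bears a branched alkyl carbon, N4 is bare, C1 bears a chlorine and C2 bears a hydrogen. Next to it we draw `CN(C)[C@]1(C[C@H]([C@@H](C1)C(N1C[CH2:15]C(CC1)[c:8]1[n:11](-[c:14]2[cH:13]c(cc[c:12]2[Cl:16])Cl)[n:10]c(C)c1)=O)c1c(F)cc(cc1)F)C`, case B, where a dichlorophenyl ring hangs from nitrogen N11 of a pyrazole ring. Around N11-C14 of case B, N10 is bare, C8 bears a branched alkyl carbon, C13 bears a hydrogen and C12 bears a chlorine. Here the branched carbon belongs to a piperidine ring, and the phenyl ring carries its other chlorine on the carbon beside C13, away from the axis. Behind structures and energies stands a neural network potential named OrbMol v2. We now lay the drawings side by side. Both moving bonds link a phenyl ring to an aromatic ring with nitrogen in it, and both phenyl rings present a chlorine on one flank and a hydrogen on the other. At the bond itself they part ways: C7-C5 links carbon to carbon, while N11-C14 links nitrogen to carbon. The neighbours part ways too, with the branched carbon hanging from a nitrogen in case A, where it belongs to a cyclopropyl ring, and from a carbon in case B. Each shows a turn about the bond linking two aromatic rings, by way of the flat form. Away from the moving bond, case A carries a methyl group and a methylpiperazine ring on its pyrimidine ring, and case B hangs an amide from its piperidine nitrogen, leading to a cyclopentane ring with a difluorophenyl group and a dimethylamino group. These molecules differ in more than the groups next to the axis. We walk case A over first, and we ask which atoms meet as the rings pass. In the flat form of case A C1 lines up with N4, and C2 with N3. How far does the bond turn on the way? The twist about C7-C5 of case A goes from about 60° in the starting form to 8° at the top of the barrier and to about 75° in the final form. Now we put a price on the passage. The zero is the starting minimum, with gas-phase electronic energy. Case A takes a climb of 9.3 kcal/mol to the saddle point for case A. Each barrier comes from one starting conformer only. Where C1 of case A passes N4, Cl6···N4 closes to 2.85 Å at the top of the barrier. The end of case A lies 1.2 kcal/mol above the start. Now we walk case B over, with the same question about who meets whom. At the top of the barrier C8 of case B faces C13 and N10 faces C12. The twist about N11-C14 of case B reads 2° at the top of the barrier, against about 85° in the starting form and about 85° in the final form. Where C8 of case B passes C13, the nearest approach is H15···H13 at 1.83 Å. At the top of the barrier, where N10 of case B meets C12, N10···Cl16 is down to 2.82 Å. On our energy scale we write down a 15.2 kcal/mol barrier for case B and a barrier of 13.8 kcal/mol for the way back of case B. The second minimum of case B sits 1.4 kcal/mol above the first. The potential was fitted to ωB97M-V in def2-TZVPD. N11-C14 of case B keeps the value 1.42 Å from start to end. One transition state was computed for each molecule, and others may exist. We set the two climbs side by side on the board and read off the gap. The barrier of case B is 5.9 kcal/mol higher than that of case A.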